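We begin with what the forecaster had in front of it: the two structures, the list of bonds that change, the level, the medium and the question. It saw no number of the calculation, whether length, charge or energy.

Partner A is `C=[C:1]1O[C:9]1(C)[NH:4]N`, which bears C1, N4, H4 and C9, and partner B is `[CH2:2]=[O:6]`, which bears C2 and O6. Let us draw partner A on the board. C1 and C9 sit with an oxygen in a three-membered ring. C1 carries an exocyclic methylene, and C9 carries a methyl group and N4, which bears a second nitrogen and H4. Partner B is a bare carbonyl, with C2 double-bonded to O6. Now the changes: C2-C1 forms, O6-H4 forms, C9-C1 breaks and N4-H4 breaks, while C9-N4 rises to a double bond and C2-O6 drops to a single bond. The reacting atoms C2, O6, H4, N4, C9 and C1 form a ring of six atoms at the transition state.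

The forecaster pictured one sweep around that ring, of the ene type, with C9-C1 as the bond consumed. The forecaster reasoned that opening the small ring would be the main driving force. It thought that N4 would make H4 easy to transfer, and it thought that the ring oxygen would help C1 attack C2. Partner B should be an ideal partner for this. Against all that, several bonds would have to reorganise at once, and bringing two molecules together should cost something. On balance the forecaster guessed a figure for the barrier.

The forecaster expected the opening of the ring to release a great deal of energy, and it reasoned that the transition state should not be late. It expected C2-C1 to be partly formed at the saddle point, and it expected H4 to be in mid-transfer between N4 and O6. The forecaster concluded that the transition state would be central.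

Now we open the calculation, and we stay with geometry for as long as we can. The optimised structure is a saddle point with a single imaginary frequency of 553i cm-1. We take the new carbon-carbon contact and look at both places on the path: the calculation puts a C2-C1 distance of 1.51 Å at the product end of the path against a C2-C1 distance of 2.04 Å at the transition state. The forecast of 2.15 Å for C2-C1 came out 0.11 Å too long, which counts as a hit. On the oxygen side of the moving hydrogen we read an O6-H4 distance of 0.97 Å at the product end of the path against an O6-H4 distance of 1.73 Å at the transition state. The forecast of 1.35 Å for O6-H4 came out 0.38 Å too short.

The two bonds that break deserve the same look. The ring bond has a C9-C1 distance of 1.45 Å at the reactant end of the path and a C9-C1 distance of 1.81 Å at the transition state. The bond from nitrogen to hydrogen has an N4-H4 distance of 1.02 Å at the reactant end of the path and an N4-H4 distance of 1.04 Å at the transition state.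

Lengths take us only so far, so we turn to the electrons, with one convention to settle: charges are IAO charges and bond orders are Wiberg bond orders in the IAO basis, at B3LYP-D3(BJ)/def2-SVP. The two bonds that change order stand at a C9-N4 bond order of 1.36 at the transition state and a C2-O6 bond order of 1.50. Let us go through the four forming and breaking bonds in pairs. C2-C1 stands at 46% of its change in bond order, and O6-H4 stands at 9% of its change in bond order. C9-C1 stands at 56% of its change in bond order, and N4-H4 stands at 11% of its change in bond order. The four forming and breaking bonds have made 31% of their change in bond order on average. The blind forecast that the transition state would be central does not hold: the transition state is early.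

What does the motion across the saddle point look like? O6-H4 makes up 34% of the stretching of the four forming and breaking bonds in the imaginary mode, and N4-H4 makes up 1% of the stretching of the four forming and breaking bonds in the imaginary mode.

Which way does charge move between the partners? The orbitals are the place to start, and the calculation places the HOMO of partner A at -6.4 eV at B3LYP-D3(BJ)/def2-SVP and the LUMO of partner B at -1.3 eV at B3LYP-D3(BJ)/def2-SVP. The gap from the HOMO of partner B to the LUMO of partner A at B3LYP-D3(BJ)/def2-SVP, 8.2 eV, is larger than the gap from the HOMO of partner A to the LUMO of partner B at B3LYP-D3(BJ)/def2-SVP, 5.1 eV. Partner A has given up 0.30 e of charge at the transition state, and partner B has taken up 0.30 e of charge at the transition state. At the atoms we compare each with itself along the path, and O6 appears as O6 with a charge of -0.38 e at the reactant end of the path and O6 with a charge of -0.54 e at the transition state.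

The remaining question on the board is how high the climb stands. Unless something else is named, an energy here is an electronic energy at ωB97M-V/def2-TZVP on geometries from B3LYP-D3(BJ)/def2-SVP in the gas phase, and a barrier is counted from the separated molecules. For the split into distortion and interaction, the 45.7 kcal/mol of electronic energy to distort partner A, the 10.1 kcal/mol of electronic energy to distort partner B and the electronic interaction energy of -29.5 kcal/mol between them add up to the barrier of 26.3 kcal/mol in electronic energy above the separated molecules at B3LYP-D3(BJ)/def2-SVP in the gas phase. The number we carry away from all this is a barrier in electronic energy above the separated molecules at ωB97M-V/def2-TZVP//B3LYP-D3(BJ)/def2-SVP in the gas phase that comes to 33.6 kcal/mol. The blind forecast of 22.0 kcal/mol for the barrier in electronic energy above the separated molecules at ωB97M-V/def2-TZVP//B3LYP-D3(BJ)/def2-SVP in the gas phase came out 11.6 kcal/mol too low.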